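`[Pd+:6]<-1(<-[P:5](CCC[P:2]1(C)C)(C)C)[CH2:1][CH2:3]c1c2c(c(c(Cc3ccc(OC)cc3)o2)C)c(O)cc1`

Next to Pd6 sit the phosphorus atoms P2 and P5 of one chelate and the alkyl carbon C1, whose neighbour C3 carries a benzofuran ring with hydroxyl, methyl and methoxybenzyl groups. Here is the step, from start to end: `[Pd+:6]<-1(<-[P:5](CCC[P:2]1(C)C)(C)C)[CH2:1][CH2:3]c1c2c(c(c(Cc3ccc(OC)cc3)o2)C)c(O)cc1>>[PdH+:6]<-1<-2(<-[P:2](C)(C)CCC[P:5]1(C)C)<-[CH:3](=[CH2:1]2)c1ccc(O)c2c(C)c(oc21)Cc1ccc(OC)cc1`. What happens here is the loss of a beta hydrogen from a cationic palladium alkyl to the metal. In the starting complex Pd6 carries bis(dimethylphosphino)propane. The origin of both geometries and energies is a neural network potential named OrbMol v2. It is not drawn, but at the start H3 and C3 are already held by Pd6, an agostic contact. In the drawing Pd6-H3 forms while C3-H3 breaks; C3 joins Pd6 as part of the bound alkene. Note to self: the chelate makes a ring through Pd6, P2, the propane chain and P5, and that ring stays intact from start to end.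

The forecaster saw a note on the starting form, the drawing and the kind of step, and no number. It reasoned that the agostic contact had already paid for much of the approach to the metal, leaving a short slide of H3 onto Pd6 while C1 and C3 became a side-on alkene. The positive charge made Pd6 a strong acceptor, the aryl ring on C3 weakened the benzylic bond and stabilised the growing alkene, and the electron-rich oxygen ring helped as C3 lost electron density, all of which pointed to a small barrier. Against that it set the strongly donating phosphine chelate, which made the metal less electrophilic, and the cost of placing a hydride opposite a phosphine, which it took to push the product up in energy and the saddle point later. The substituted C3 added some crowding as the alkene turned into the coordination plane, though the methyl groups on phosphorus were small. It committed to a modest barrier, with Pd6-H3 almost a finished hydride bond at the transition state and C3-H3 substantially broken.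

Over to the calculation. OrbMol v2 approximates ωB97M-V/def2-TZVPD, and a small network trained at that level on like steps corrected the electronic energies. The complex bears a single positive charge overall, with no counterion. The measure is gas-phase electronic energy, from the first minimum. The path climbs to a saddle point 3.8 kcal/mol above the start. The path was followed from one starting conformer. On the barrier the forecaster gave 6.0 kcal/mol, which is 2.2 kcal/mol too high. The end lies at 0.8 kcal/mol against the start, which counts as level. One barrier of the step, forward or back, is near the error of the method. Zero-point energy is not part of the electronic energies, while a hydrogen moves in this step.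

Now the geometry, starting with the bond that goes. At the outset C3-H3 is 1.20 Å, at the top 1.69 Å. The forecast of 1.50 Å for C3-H3 at the transition state ended up 0.19 Å too short. Next comes the bond that forms. At the top Pd6-H3 is 1.59 Å, at the finish 1.57 Å. The guess of 1.60 Å for Pd6-H3 at the saddle point turned out 0.01 Å too long. Then the carbons that become the alkene. Pd6-C3 runs from 2.33 Å at the outset to 2.31 Å at the top. Pd6-C1 moves from 2.03 Å through 2.14 Å at the top to 2.29 Å. At the top C1-C3 stands at 1.41 Å; it is 1.49 Å at the outset and 1.37 Å at the finish. Last, the chelate arms. Pd6-P5 goes from 2.34 Å through 2.28 Å at the top to 2.24 Å. Pd6-P2 stands at 2.32 Å at the top, against 2.25 Å at the outset and 2.35 Å at the finish. The angle C1-Pd6-P2 reads 93° at the top, against 94° at the outset and 85° at the finish. On Pd6, C1 lies opposite P5 at the start and the former H3 opposite P2 at the end; rearranged forms were not computed. Just this one step of the cycle was computed.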